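What bonds change in the step `CS[C@H]1C[C@H:2]2[N:5]=[N:7][C@:9]1(C)[N:1]=[N:3]2>>CS[C@H]1C[CH:2]=[N:5][N:7]=[C:9]1C.[N:3]#[N:1]`, and what do its computed barriers say for a next step of its class? The bonds to be broken are C9-N1 and N3-C2; the other changes of the step lie in bonds between atoms already joined. The step drawn here, read from left to right, is a retro-Diels-Alder loss of dinitrogen from the bicyclic adduct of an azine and an alkene. The reactant `CS[C@H]1C[C@H:2]2[N:5]=[N:7][C@:9]1(C)[N:1]=[N:3]2` is a bicycle with C2 and C9 as its bridgeheads. Three bridges of two atoms each join them: one holds the N1-N3 double bond, one holds the N5-N7 double bond, and one is a carbon bridge of a methylene group and a ring carbon bearing a methylthio group. The methylene group stands on C2, which also bears one hydrogen. The sulfur-bearing carbon stands on C9, which also bears a methyl group. N1 and N3 leave as dinitrogen, `[N:3]#[N:1]`, with N1-N3 as its triple bond. The six-membered ring of `CS[C@H]1C[CH:2]=[N:5][N:7]=[C:9]1C` is new in its two carbon-nitrogen double bonds: C2-N5 rises to a double bond, with hydrogen on C2, C9-N7 rises to a double bond, with the methyl group on C9, and N5-N7 drops to a single bond. Electronic energies in the gas phase, barriers from the reactant at its lowest located minimum; both levels on geometries from B3LYP-D3(BJ)/def2-SVP. This step's barrier is 8.5 kcal/mol at B3LYP-D3(BJ)/def2-SVP and 7.3 kcal/mol at B3LYP-D3(BJ)/def2-TZVP: it moves by -1.2 kcal/mol. That move has a median of -1.3 kcal/mol in its class (376 steps computed alike) and runs from -1.5 kcal/mol to -1.1 kcal/mol in eight of ten: this step lies inside that span. A next step of this class computed alike: its barrier at B3LYP-D3(BJ)/def2-SVP plus the class's median, give or take 0.2 kcal/mol, is what to expect at B3LYP-D3(BJ)/def2-TZVP: it held in eight of ten or more of these steps. This step itself: 8.5 kcal/mol at B3LYP-D3(BJ)/def2-SVP against 7.3 kcal/mol at B3LYP-D3(BJ)/def2-TZVP, 1.2 kcal/mol apart; with the median added 7.2 kcal/mol, 0.1 kcal/mol apart: within the allowance. This step is itself among the 376 steps counted.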